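Look at what sits around the reacting atoms in `c1c(C(Nn2/c(=N/[H])c3ncnc(c3[n:9]c2)Nc2ccccc2)=O)ccnc1.[CH3:1][Br:8]>>[CH3:1][n+:9]1cn(/c(c2ncnc(Nc3ccccc3)c12)=N/[H])NC(=O)c1ccncc1.[Br-:8]`. N9 is a ring nitrogen with no group of its own, and it is bonded to two ring carbons. One of them carries a single hydrogen, and its other neighbour is the ring nitrogen that bears the amide side chain with its pyridine ring. The other is a ring-fusion carbon, and its neighbour in the second ring carries the phenylamino group. C1 carries three hydrogens and Br8. The change drawn is a halide displacement at carbon by the ring nitrogen of a pyridine-type ring. N9-C1 forms and C1-Br8 breaks; in the product N9 carries a formal positive charge and Br8 stands alone as bromide.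

How long are these two bonds at the transition state? The optimised structures have C1-Br8 of length 1.94 Å at the start of the path. Next to that stands N9-C1 at 1.88 Å and C1-Br8 at 2.56 Å at the transition state. Then comes N9-C1 at 1.49 Å at the product end. Does N9 meet C1 in line with Br8? The calculation yields N9-C1-Br8 at 179° in the transition structure.

How far has each bond changed? The charges and the Wiberg bond orders are from GFN2-xTB. The two bonds show a bond order of 0.44 for N9-C1 at the transition state and a bond order of 0.49 for C1-Br8. Which of the two molecules, the substrate or the bromomethane, gives electrons? The substrate has given up charge at the saddle point, and the bromomethane has taken up charge at the saddle point.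

That leaves one question: how high is the barrier? Behind both energies and geometries stands OrbMol v2, which is a neural network potential. The zero is the isolated molecules, with gas-phase electronic energy, save where noted. The calculation yields a barrier that comes to 30.2 kcal/mol. The path was followed from one initial conformer. The potential approximates ωB97M-V in def2-TZVPD.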